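`CC[c:3]1o[cH:1][cH:6][cH:7]1.O=C[CH:4]=[CH2:8]`

A single group separates the two reactions: the ring carbon C3 carries an ethyl group in `CC[c:3]1[cH:7][cH:6][cH:1]o1` and a chloro group in `Cl[c:3]1[cH:7][cH:6][cH:1]o1`, and the partner in both is `[CH2:8]=[CH:4]C=O`. The group stands directly on a reacting atom. C3 sits in a five-membered ring beside the ring oxygen, and C3-C4 is one of the two new bonds; the other, C1-C8, forms at the opposite carbon next to that oxygen. In the same step, C4-C8 drops to a single bond, C3-C7 and C6-C1 each drop to a single bond, and C7-C6 rises to a double bond. In each member the reacting atoms form a ring of six atoms, in an exo arrangement, with the aldehyde carbonyl group s-cis to the C4-C8 double bond. What does the exchange on C3 do to the barrier, and what does it do to the two new bonds, one at the substituted carbon and one at the far end of the ring?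

What follows is electronic energy at ωB97M-V/def2-TZVP on geometries from B3LYP-D3(BJ)/def2-SVP in the gas phase wherever nothing else is named, with each barrier counted from the separated molecules. From the ethyl member to the chloro member the barrier in electronic energy above the separated molecules at ωB97M-V/def2-TZVP//B3LYP-D3(BJ)/def2-SVP in the gas phase goes up by 2.0 kcal/mol, from 17.7 kcal/mol to 19.7 kcal/mol.

The transition states come next. By bond order is meant the Wiberg bond order in the IAO basis, by charge the IAO charge, at B3LYP-D3(BJ)/def2-SVP. The bond to ask about at the outset is C3-C4, the one that forms on the carbon bearing the group, and the question is how it stands against C1-C8 within each member. At the transition state of the ethyl member, C3-C4 is less advanced than C1-C8, and C1-C8 is further along than C3-C4 at the transition state of the chloro member. Where does each saddle point lie along its path? In the calculation, the transition state is central in both members. Set side by side, the two members are about the same in the share of its change in bond order that C3-C4 has made, the share of its change in bond order that C1-C8 has made, the charge on C1, the charge on C4 and the charge on C8, all at the transition state.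

The carbon that bears the group remains to be examined. What charge does C3 carry in each member? The charge on C3 at the transition state of the ethyl member, 0.24 e, is more positive than that at the transition state of the chloro member, 0.17 e.

Each step ends at an oxygen-bridged bicyclic aldehyde, `CC[C@]12C=C[C@H](C[C@H]1C=O)O2` and `O=C[C@@H]1C[C@H]2C=C[C@]1(Cl)O2` respectively. For these two end points, the reaction energy in electronic energy between the separate, relaxed molecules of the two sides at ωB97M-V/def2-TZVP//B3LYP-D3(BJ)/def2-SVP in the gas phase for the ethyl member, -13.2 kcal/mol, is higher than that for the chloro member, -15.5 kcal/mol. For the calculation that supplied the geometries, the barrier in electronic energy above the separated molecules at B3LYP-D3(BJ)/def2-SVP in the gas phase for the ethyl member, 12.5 kcal/mol, is lower than that for the chloro member, 14.6 kcal/mol.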